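The forecaster thought of the alkyne in `N(C([C:7]#[CH:8])(C)C)c1ccc2c(c1)nc(c(C)n2)-c1ccccc1.c1c(OC)ccc(c1)[N:4]=[N+:3]=[N-:6]>>C(C)(Nc1ccc2c(c1)nc(-c1ccccc1)c(n2)C)(C)[c:7]1[n:6][n:3][n:4](-c2ccc(OC)cc2)[cH:8]1` before anything else. This is a cycloaddition of an azide to a terminal alkyne that gives the 1,4-triazole. I read the drawing for myself. C8-N4 and C7-N6 form. The aryl ring of the azide stays on N4, and C7 keeps its dimethyl carbon with the amino group. The forecaster was given the structures, the bonds that change, the method and what was asked, but no number.

Now I follow its reasoning one step at a time. The forecaster expected the alkyne to behave like a simple alkyl acetylene, with a saturated quaternary carbon between it and the amino group and the quinoxaline ring. It thought the methoxy group should change little. The forecaster argued that bending both partners should carry the main cost. It reasoned that the azide should bend at its central nitrogen and that the alkyne should bend away from linearity. The forecaster reasoned that dispersion attraction between the large aromatic partners should help in the gas phase. It concluded that the barrier should sit somewhat below that of small model azides.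

Then the forecaster turned to the geometry. It reasoned that N6 should carry the larger coefficient and that having no substituent should help it. The forecaster judged that the gem-dimethyl carbon next to C7 should add some cost on the approach of N6. It expected C7-N6 to be somewhat shorter all the same. It also expected the bond from the aryl-bearing N4 to C8 to be the longer of the two.

That forecast is fixed, so I turn to the calculation. OrbMol v2 (a neural network potential) supplied the coordinates and energies. The potential mimics ωB97M-V with def2-TZVPD. A small network trained on related steps at the potential's target DFT level corrected both geometries and energies. The scale is gas-phase electronic energy, from the separate molecules.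

How high is the step? I find a barrier of 18.3 kcal/mol. The blind forecast of 17.0 kcal/mol for the barrier turned out 1.3 kcal/mol too low. A single initial conformer stands behind the barrier.

Now the two sides of the step. I note an energy change of -75.6 kcal/mol between the separated, relaxed molecules of both sides. The new ring of the product has C8-N4 at 1.35 Å at the path's end and C7-N6 at 1.36 Å at the end of the path.

Next I look at the transition state. GFN2-xTB gave charges and Wiberg bond orders. The two new contacts show C8-N4 with a bond order of 0.25 in the transition state and C7-N6 with a bond order of 0.27. The alkyne unit shows C8-C7 with a bond order of 2.58. The azide unit shows N4-N3 with a bond order of 1.44 and N3-N6 with a bond order of 2.07.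

That leaves the distances, one at a time. The computed saddle point has a C8-N4 length of 2.14 Å. The forecast of 2.25 Å for C8-N4 came out 0.11 Å too long. On the other contact, I read C7-N6 at 2.14 Å at the transition state. The forecast of 2.17 Å for C7-N6 ended up 0.03 Å too long.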